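Look at this step the way the forecaster did, with the structures and nothing else in front of you: `c1ccc(Sc2nc(c3c(c(CC)[nH]c3n2)[CH:8]=[O:6])OC)cn1.C1[C@@H]([C:7](=O)[OH:10])[N:1](/[CH:9]=[CH:4]/C)CC1>>COc1c2c([nH]c(c2[C@@H:8]([C@H:4](C)/[CH:9]=[N+:1]2/[C@H]([C:7](=O)[O-:10])CCC2)[OH:6])CC)nc(Sc2cccnc2)n1`. The forecaster reasoned that C4 would be the nucleophilic carbon and that N1 would give up its lone pair. The change drawn is an addition of a proline enamine to an aldehyde.

What can you read off the drawing? C8 carries the aldehyde oxygen O6. C4 bears the methyl group, and C9 joins C4 to N1 of the proline ring. H10 is bonded to O10 of the carboxylic acid, whose carbon is C7. Two bonds form, C8-C4 and O6-H10, and one breaks, H10-O10. C9-C4 drops to a single bond, N1-C9 rises to a double bond, and C8-O6 falls to a single bond. The product carries a positive charge on N1 and a negative charge on O10.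

How high should the barrier be? The forecaster reasoned that the acid proton would be essential in the gas phase, because it would prevent a bare alkoxide from forming. It reasoned that the barrier would mainly reflect the cost of bringing C4 and C8 together and of distorting the enamine and the aldehyde. The forecaster argued that the pyrrole nitrogen would donate through the ring into the carbonyl, so C8 should be less electrophilic than in a plain aldehyde. The forecaster assumed that conjugation would be lost on addition. It expected a barrier moderately higher than for a plain aldehyde.

And the changing bonds at the saddle point? The forecaster expected a short C8-C4 bond, as for an enamine adding to a carbonyl with protonated character. It reasoned that developing alkoxide character at O6 would be strongly basic, so the proton should be shared and leaning towards O6. The forecaster expected H10-O10 to be clearly stretched.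

Now to the calculation. The energies and structures stem from OrbMol v2, which is a neural network potential. Gas-phase electronic energy is meant, counted from the complex of the two partners.

How high is it, then? The calculation arrives at a barrier that comes to 18.0 kcal/mol. The blind guess of 14.0 kcal/mol for the barrier turned out 4.0 kcal/mol too low. Next comes a reaction energy that comes to 5.1 kcal/mol from the first minimum to the last. The barrier starts from a single arrangement and conformer of the partners, and a lower one is not ruled out.

Now turn to the carbon-carbon bond. The optimised saddle point has a C8-C4 separation of 1.92 Å in the transition state. The forecast of 2.00 Å for C8-C4 proved 0.08 Å too long. In the product you find C8-C4 of length 1.57 Å at the path's product end.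

The bond orders are Wiberg values, from GFN2-xTB. How far has each bond changed at the saddle point? Around the new carbon-carbon contact you see a bond order of 0.46 for C8-C4 at the saddle point and a bond order of 1.33 for C9-C4. Toward the nitrogen there is a bond order of 1.44 for N1-C9, and at the aldehyde a bond order of 1.35 for C8-O6. The three atoms around the proton give a bond order of 0.26 for O6-H10 and a bond order of 0.58 for H10-O10, and the acid carbon shows a bond order of 1.27 for O10-C7.

Where does H10 stand at the transition state? O6-H10 in the transition state, 1.37 Å, is longer than H10-O10, 1.09 Å. The guess that the proton would lean towards O6 did not hold. In the product you find an O6-H10 length of 0.99 Å at the path's end. Back in the reactant, the acid has H10-O10 measuring 0.99 Å at the start of the path, and the saddle point has H10-O10 at 1.09 Å in the transition structure. The guess of 1.25 Å for H10-O10 lay 0.16 Å too long. The potential was built to copy ωB97M-V in def2-TZVPD. The energy of the saddle point was lowered by three tenths of a kcal/mol, to agree with DFT on steps of this kind. Zero-point energy is not part of the electronic energies, and a hydrogen moves in this step.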